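`CC[N+:6](=[CH2:8])[O-:3].CO[C:7]#[CH:2]`

At the saddle point the reacting atoms O3, N6, C8, C7 and C2 form a ring of five atoms, and every bond that changes lies in that ring. One partner is `C=[N+]([O-])CC`, labelled `CC[N+:6](=[CH2:8])[O-:3]`: N6 carries a positive formal charge, an ethyl group, a double bond to the methylene carbon C8 and a negatively charged O3. The other partner is `C#COC`, labelled `CO[C:7]#[CH:2]`: an alkyne with the methoxy group on C7 and a hydrogen on C2. The product `CC[N:6]1[CH2:8][C:7](OC)=[CH:2][O:3]1` is a five-membered ring. To get there, C8-C7 forms and O3-C2 forms. C8-N6 drops to a single bond, and the triple bond C7-C2 is drawn as a double bond in the product. The formal charges on N6 and O3 are gone in the product. The methoxy group ends up on the ring carbon next to the methylene carbon.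

How high is the hill between the two separate molecules and this ring? And how does the answer depend on the level that is asked? A word on conventions: barriers are counted from the separated molecules; unless something else is named they are given in electronic energy, in the gas phase, at B3LYP-D3(BJ)/def2-SVP. The saddle point and the minima were optimised at B3LYP-D3(BJ)/def2-SVP, and every other level is a single point on those structures. For the geometry's own level the result is an 8.9 kcal/mol barrier in electronic energy above the separated molecules at B3LYP-D3(BJ)/def2-SVP in the gas phase. The ring closure comes with a reaction energy of -53.6 kcal/mol in electronic energy between the separate, relaxed molecules of the two sides at B3LYP-D3(BJ)/def2-SVP in the gas phase.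

Now the other levels, one name after another. The next one yields a 10.5 kcal/mol barrier in electronic energy above the separated molecules at M06-2X/6-31G(d)//B3LYP-D3(BJ)/def2-SVP in the gas phase. Against the starting level, in electronic energy in the gas phase, the change from B3LYP-D3(BJ)/def2-SVP to M06-2X/6-31G(d)//B3LYP-D3(BJ)/def2-SVP raises the barrier, counted from the separated molecules, by 1.6 kcal/mol. Then comes a 15.2 kcal/mol barrier in electronic energy above the separated molecules at M06-2X/def2-TZVP//B3LYP-D3(BJ)/def2-SVP in the gas phase. Here, in electronic energy in the gas phase, the change from B3LYP-D3(BJ)/def2-SVP to M06-2X/def2-TZVP//B3LYP-D3(BJ)/def2-SVP raises the barrier, counted from the separated molecules, by 6.2 kcal/mol. The calculation finds a 14.3 kcal/mol barrier in electronic energy above the separated molecules at ωB97X-D/6-311+G(d,p)//B3LYP-D3(BJ)/def2-SVP in the gas phase. For that one, in electronic energy in the gas phase, the change from B3LYP-D3(BJ)/def2-SVP to ωB97X-D/6-311+G(d,p)//B3LYP-D3(BJ)/def2-SVP raises the barrier, counted from the separated molecules, by 5.3 kcal/mol. What remains is a 14.1 kcal/mol barrier in electronic energy above the separated molecules at ωB97M-V/def2-TZVP//B3LYP-D3(BJ)/def2-SVP in the gas phase. As for its shift, in electronic energy in the gas phase, the change from B3LYP-D3(BJ)/def2-SVP to ωB97M-V/def2-TZVP//B3LYP-D3(BJ)/def2-SVP raises the barrier, counted from the separated molecules, by 5.1 kcal/mol.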